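Start with what sits around the two carbons that do the work. In the reactant `O1[C@H]2[C@@H]3[C@H]2[C@@H:4]([O:5]3)[CH2:7]1`, C4 and C7 are direct neighbours. C4 is a ring carbon that carries the bridging oxygen O5 and is also joined to one corner of the cyclopropane. C7 is a methylene carbon; it carries H7 and is bonded to the other ring oxygen of the cage. O5 in turn is tied to a second cyclopropane carbon. In the product `O1[C@H]2[C@@H]3[C@H]2[CH2:4][C@H:7]1[O:5]3` the two groups have changed places: O5 now sits on C7, which thereby bears two oxygens, and C4 has become the methylene. Four bonds are involved. O5-C4 breaks and C7-H7 breaks, while C7-O5 forms and C4-H7 forms. The whole reaction is `O1[C@H]2[C@@H]3[C@H]2[C@@H:4]([O:5]3)[CH2:7]1>>O1[C@H]2[C@@H]3[C@H]2[CH2:4][C@H:7]1[O:5]3`, and the reacting atoms C4, O5, C7 and H7 make up a ring of four atoms at the transition state.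

What would one expect from the drawing alone? The forecaster reasoned that moving two sigma bonds across one carbon-carbon bond in a single event should be costly. It reasoned that the fused rings would keep the transition state from relaxing, and it expected the release of ring tension on the way to the product to temper the cost somewhat. On the sequence, the forecaster pictured the oxygen bridging between the two carbons through its lone pairs, so that the new bond to C7 would grow before the hydrogen crossed. The hydrogen was expected to move afterwards, drawn over like a hydride by a carbon left short of electrons. Since the two motions would be staggered, the forecaster expected the path to run in two stages through one transition state. The forecaster argued that the heavy reorganisation should keep that transition state near the middle.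

Now to the calculation, with the conventions set down once: the level is B3LYP-D3(BJ)/def2-SVP in the gas phase and the energies are given in electronic energy, unless something else is named; a barrier is counted from the minimum at the reactant end of the path. For the bonds, by bond order is meant the Wiberg bond order in the IAO basis, by charge the IAO charge.

The place to look at in the molecule is the top of the path, where H7 hangs between its two carbons and O5 has come away from C4. Just past the top, at 25% of the stretch of the path in which the bonds change the electronic energy at B3LYP-D3(BJ)/def2-SVP in the gas phase is 64.6 kcal/mol above the minimum at the reactant end of the path, with C4-H7 at 1.42 Å (bond order 0.42), C7-O5 at 2.57 Å (0.06), C7-H7 at 1.44 Å (0.37), O5-C4 at 2.17 Å (0.20). As for the location of the top itself, the transition state lies at 24% of the stretch of the path in which the bonds change. On that matter of position, the blind forecast that the transition state would be central holds: judged by how far the bond changes have come, the transition state is central.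

How high is it? The climb comes out as a barrier of 64.8 kcal/mol in electronic energy above the minimum at the reactant end of the path at B3LYP-D3(BJ)/def2-SVP in the gas phase. A single-point energy on the same geometry yields a barrier of 66.3 kcal/mol in electronic energy above the minimum at the reactant end of the path at ωB97M-V/def2-TZVP//B3LYP-D3(BJ)/def2-SVP in the gas phase. Set against these values, the blind forecast of 48.0 kcal/mol for the barrier in electronic energy above the minimum at the reactant end of the path at B3LYP-D3(BJ)/def2-SVP in the gas phase came out 16.8 kcal/mol too low.

Next, the timing of the four bonds. For the oxygen's old bond, O5-C4 reaches half of its change at 16% of the stretch of the path in which the bonds change. For the hydrogen, C7-H7 reaches half of its change at 23% of that stretch, and C4-H7 reaches half of its change at 26% of that stretch. The oxygen's new bond is the remaining one to ask about: C7-O5 reaches half of its change at 77% of that stretch. The blind forecast that C7-O5 would change before C4-H7 along the path does not hold: along the path C4-H7 changes before C7-O5. Concerning the overall course, the forecast that the path would run in two stages holds: the path runs in two stages through a single transition state, with no minimum between them.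

What is left to watch is O5 finding C7, with H7 already settled on C4. Close to the product end, at 99% of the stretch of the path in which the bonds change the electronic energy at B3LYP-D3(BJ)/def2-SVP in the gas phase is 14.3 kcal/mol below the minimum at the reactant end of the path, with C4-H7 at 1.10 Å (bond order 0.94), C7-O5 at 1.72 Å (0.75), C7-H7 at 2.20 Å (0.00), O5-C4 at 2.38 Å (0.02).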